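Start with what sits on the reacting atoms in this reaction: `CC(=O)[N-:3][N+:9](C)=[CH2:4].C/[CH:2]=[CH:8]/C=O>>CC(=O)[N:3]1[N:9](C)[CH2:4][C@H:2](C)[C@H:8]1C=O`.

The step drawn here, read from left to right, is a 1,3-dipolar cycloaddition of an azomethine imine to an alkene.

Take the left side first. Which atom carries the acetyl group? N3 does, and N3 also bears the formal negative charge. Its neighbour N9 bears a methyl group and the formal positive charge, and N9 is double-bonded to C4, a methylene end with two hydrogens. That molecule is the azomethine imine `[CH2:4]=[N+:9](C)[N-:3]C(C)=O`. The alkene `C/[CH:2]=[CH:8]/C=O` has a double bond between C2 and C8, and its two substituents are drawn trans: C2 bears a methyl group, C8 a formyl group. What do you find on the right side? You find one molecule, `CC(=O)[N:3]1[C@H:8](C=O)[C@@H:2](C)[CH2:4][N:9]1C`, with a five-membered ring and no formal charges. Which bonds are new? Two bonds form, C4-C2 and N3-C8. Does any bond break outright? None does. C4-N9 drops to a single bond, and C2-C8 drops to a single bond. You can walk the ring from N3 through N9, C4, C2 and C8 back to N3. C2 and C8 are both drawn as stereocentres, each with a defined configuration.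

Both levels are run on one set of geometries, from B3LYP-D3(BJ)/def2-SVP; each reaction energy is taken between the separate, relaxed molecules of the two sides; the comparison is of electronic energies in the gas phase.

The reaction energy of this step is -43.8 kcal/mol at B3LYP-D3(BJ)/def2-SVP, -34.7 kcal/mol at B3LYP-D3(BJ)/def2-TZVP: a shift of +9.1 kcal/mol.

In this class, with 238 steps counted, the same change of level shifts the reaction energy by +8.8 kcal/mol in the median, by +8.0 kcal/mol to +10.1 kcal/mol in eight of ten; this step, one of those counted, lies inside that span.

As to a further step of the class, the class's rule gives its reaction energy at B3LYP-D3(BJ)/def2-TZVP as the one at B3LYP-D3(BJ)/def2-SVP plus 8.8 kcal/mol, with a margin of 1.3 kcal/mol, as far as that span reaches from the median; that margin is on the change of level alone.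

This step by the rule: -43.8 kcal/mol plus 8.8 kcal/mol comes to -35.0 kcal/mol; the value computed at B3LYP-D3(BJ)/def2-TZVP is -34.7 kcal/mol, a gap of 0.3 kcal/mol, inside the margin. This step's reaction energy is better taken from ωB97M-V/def2-TZVP, which on the same geometries gives -46.2 kcal/mol.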